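`NC(N)(O)[CH2:9][CH3:7].[CH:1]#[CH:5]`

Notes to self, double hydrogen transfer. The ring in which everything happens at the saddle point has six atoms: C9, H9, C5, C1, H7, C7, and back to C9. The whole step is `NC(N)(O)[CH2:9][CH3:7].[CH:1]#[CH:5]>>NC(N)(O)[CH:9]=[CH2:7].[CH2:1]=[CH2:5]`.

Reading the structures. The hydrogen source is `[CH3:7][CH2:9]C(N)(N)O`, an ethyl group on a carbon that carries two amino groups and a hydroxyl group. C9 is the methylene carbon next to that carbon, and C7 is the methyl end. The other molecule is `[CH:1]#[CH:5]`, with C1 and C5 joined by a triple bond. H9 sits on C9 and H7 sits on C7. Two bonds break: C9-H9 breaks and H7-C7 breaks. Two bonds form: C5-H9 forms and C1-H7 forms. Inside the ring, C9-C7 rises to a double bond and C1-C5 drops from a triple to a double bond. The products are `C=CC(N)(N)O` and `C=C`. The amino groups and the hydroxyl group stay as drawn on both sides.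

Bookkeeping for the energies: the level is B3LYP-D3(BJ)/def2-SVP in the gas phase and the energies are given in electronic energy, unless something else is named; a barrier is counted from the separated molecules. The saddle point and the minima on both sides were optimised there, and every other level is a single point on those structures.

Open questions for these notes. How high is the climb to the six-atom ring? How far does that number depend on the level named beside it? What does the reaction energy look like at each level?

Shifts come before the absolute values, starting with the level that shares the basis set of the geometries. For this one, in electronic energy in the gas phase, the change from B3LYP-D3(BJ)/def2-SVP to B3LYP/def2-SVP//B3LYP-D3(BJ)/def2-SVP raises the barrier, counted from the separated molecules, by 4.3 kcal/mol. Next level in the list: in electronic energy in the gas phase, the change from B3LYP-D3(BJ)/def2-SVP to M06-2X/def2-TZVP//B3LYP-D3(BJ)/def2-SVP raises the barrier, counted from the separated molecules, by 9.5 kcal/mol. For the remaining level, in electronic energy in the gas phase, the change from B3LYP-D3(BJ)/def2-SVP to ωB97M-V/def2-TZVP//B3LYP-D3(BJ)/def2-SVP raises the barrier, counted from the separated molecules, by 9.5 kcal/mol.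

Now the barriers themselves, same order. As computed, the barrier in electronic energy above the separated molecules in the gas phase, always with the saddle point and the minima on both sides as optimised at B3LYP-D3(BJ)/def2-SVP, comes to 37.8 kcal/mol at B3LYP-D3(BJ)/def2-SVP, 42.1 kcal/mol at B3LYP/def2-SVP, 47.3 kcal/mol at M06-2X/def2-TZVP and 47.3 kcal/mol at ωB97M-V/def2-TZVP.

Reaction energies, kept apart from the barriers. At the geometries' own level the step has a -14.3 kcal/mol reaction energy in electronic energy between the separate, relaxed molecules of the two sides at B3LYP-D3(BJ)/def2-SVP in the gas phase. Then comes a -14.7 kcal/mol reaction energy in electronic energy between the separate, relaxed molecules of the two sides at B3LYP/def2-SVP//B3LYP-D3(BJ)/def2-SVP in the gas phase. The third entry is a -10.3 kcal/mol reaction energy in electronic energy between the separate, relaxed molecules of the two sides at M06-2X/def2-TZVP//B3LYP-D3(BJ)/def2-SVP in the gas phase. The fourth entry is a -11.4 kcal/mol reaction energy in electronic energy between the separate, relaxed molecules of the two sides at ωB97M-V/def2-TZVP//B3LYP-D3(BJ)/def2-SVP in the gas phase.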